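`c1ccc([N-:7][N+:1]#[CH:2])cc1.C[C:9]#[CH:5]>>C[c:9]1[n:7](-c2ccccc2)[n:1][cH:2][cH:5]1`

`c1ccc([N-:7][N+:1]#[CH:2])cc1.COC[C:9]#[CH:5]>>COC[c:9]1[n:7](-c2ccccc2)[n:1][cH:2][cH:5]1`

Each of the two reactions drawn here, read from left to right, is a 1,3-dipolar cycloaddition of a nitrile imine to an alkyne.

One change between the two drawings: the group on C9 of the alkyne, a methyl group in the methyl member and a methoxymethyl group in the methoxymethyl member. The oxygen of that group stands one methylene away from C9. The alkyne is propyne in the methyl member and methyl propargyl ether in the methoxymethyl member; in both, the triple bond runs from C5 to C9, and C5 is the terminal carbon with its hydrogen. The other molecule is one and the same nitrile imine in both members: a phenyl ring on N7, N7 bonded to N1, N1 triple-bonded to C2, and one hydrogen on C2, with the formal negative charge on N7 and the formal positive charge on N1. Two bonds form, C2-C5 and N7-C9, and no bond is drawn as breaking. C2-N1 and C5-C9, triple in the reactants, end up as bonds of the new ring. The varied group sits directly on C9, an atom that takes on a new bond. The products are pyrazoles, five-membered rings of N7, N1, C2, C5 and C9, with the phenyl ring on N7 and the varied group on the adjacent C9.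

No structure is optimised anew for either level: the geometries are those of B3LYP-D3(BJ)/def2-SVP; gaps of 1.0 kcal/mol or less are left uncalled; either member's barrier starts from the separated molecules; the barriers are given in electronic energy, in the gas phase.

The barriers at M06-2X/def2-TZVP are 9.9 kcal/mol for the methyl member and 7.9 kcal/mol for the methoxymethyl member, a gap of 2.0 kcal/mol with the methoxymethyl member as the lower.

At ωB97M-V/def2-TZVP the barrier is 8.7 kcal/mol for the methyl member and 6.4 kcal/mol for the methoxymethyl member; between the two lies a gap of 2.3 kcal/mol, the methoxymethyl member being the lower.

The change from M06-2X/def2-TZVP to ωB97M-V/def2-TZVP moves the methyl member's barrier by -1.2 kcal/mol and the methoxymethyl member's by -1.5 kcal/mol; the gap, the methoxymethyl member's barrier less the methyl member's, goes from -2.0 kcal/mol to -2.3 kcal/mol: a move of 0.3 kcal/mol.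

Taking the counted pairs of the class together, 134 pairs of 152 reactions, a single barrier moves by a median of 1.5 kcal/mol, the gap of a pair by a median of 0.2 kcal/mol, signs left aside; eight of ten gaps stay within 0.5 kcal/mol; where the gap is called at M06-2X/def2-TZVP, in 79 pairs, the order holds at ωB97M-V/def2-TZVP in 73, turns in none and is too close to call in 6; this pair is among those counted.

Should a further pair of this class come up, take the gap at M06-2X/def2-TZVP as the estimate of the gap at ωB97M-V/def2-TZVP, usually to within 0.5 kcal/mol; a barrier by itself moves by 1.5 kcal/mol in the median, at least twice as far as a gap (0.2 kcal/mol); how true either level is lies outside these numbers.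

For this pair the gap's move is 0.3 kcal/mol: within the 0.5 kcal/mol that covers eight cases of ten; and the order stands: the lower barrier is the methoxymethyl member's at M06-2X/def2-TZVP and at ωB97M-V/def2-TZVP.

How often such an estimate holds was counted on some computed cases of the class; for further cases it may hold less often.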